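Right, what do I have? I start with the reactant as drawn, `C/[C:1](=[N:4]\c1ccc(C#N)cc1)[O:5][c:2]1ccccc1`. C1 carries a methyl group. C1 is double-bonded to N4 and single-bonded to O5. O5 carries a phenyl ring, attached through its ring carbon C2. N4 carries another aromatic ring, and that ring has a cyano group para to the nitrogen. That is all the reactant holds.

Now the product, `C[C:1](=[O:5])[N:4]([c:2]1ccccc1)c1ccc(C#N)cc1`. The methyl group still sits on C1. C1 is now a carbonyl carbon, and O5 is its oxygen. N4 holds three groups: the acetyl carbon C1, the cyano-bearing ring and the phenyl ring. So the phenyl ring has moved from O5 to N4, and C2 is the atom that makes the move.

I write the changes down, one at a time. C2-N4 is the new bond. C2-O5 breaks. O5-C1 rises to a double bond. C1-N4 drops to a single bond. One bond forms, one breaks, and the other two swap their orders. The methyl group and the cyano group stay where they are. I am settled on that.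

What is open? Where along the path does the transition state lie? Do the two bonds at C2 change together or one after the other? How high is the barrier? In how many stages does the path run?

I fix my terms now. Unless something else is named, an energy here is an electronic energy at B3LYP-D3(BJ)/def2-SVP in the gas phase, and a barrier is counted from the minimum at the reactant end of the path. Also, the bond orders are of Wiberg's kind, in the IAO basis.

I start with the position of the saddle point. The transition state lies at 44% of the stretch of the path in which the bonds change. The atom to watch now is C2, with its bond to N4 and its bond to O5. 48% into the stretch of the path in which the bonds change, the electronic energy at B3LYP-D3(BJ)/def2-SVP in the gas phase stands at 42.4 kcal/mol above the minimum at the reactant end of the path; C2-N4 is 1.85 Å long (bond order 0.54), C2-O5 is 1.82 Å long (0.45). How does the transition state stand between the two ends of the reaction? Judged by how far the bond changes have come, the transition state is central.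

Now the height. The step has to pay a 42.8 kcal/mol barrier in electronic energy above the minimum at the reactant end of the path at B3LYP-D3(BJ)/def2-SVP in the gas phase. Right beside it stands a 44.6 kcal/mol barrier in electronic energy above the minimum at the reactant end of the path at ωB97M-V/def2-TZVP//B3LYP-D3(BJ)/def2-SVP in the gas phase.

Back to the two bonds at C2, and the question of their order. I take each bond in turn. C2-N4 is half changed at 46% of the stretch of the path in which the bonds change, and C2-O5 is half changed at 46% of that stretch.

I move on toward the product end. The carbonyl carbon C1 and the nitrogen N4 are in place in the drawing of the product, so my eye stays on C2. What remains of its link to O5 near the end of the stretch, and how does its link to N4 stand there? 98% into the stretch of the path in which the bonds change, the electronic energy at B3LYP-D3(BJ)/def2-SVP in the gas phase stands at 5.7 kcal/mol above the minimum at the reactant end of the path; C2-N4 is 1.51 Å long (bond order 0.93), C2-O5 is 2.28 Å long (0.03).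

One question is left, the number of stages. The path runs in one stage.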